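Put this drawing in front of you, the one that gave the forecaster its first thought: `[C@H]1([C@H]2CO[C@H](O2)[C@@H:1]([O:3][C:2](=[O:4])C)[CH2:9]1)Sc1ccc(cc1)C>>[OH:4][C:2](=[O:3])C.[C@H]12[CH:1]=[CH:9][C@@H]([C@@H](CO2)O1)Sc1ccc(C)cc1`. As drawn, the step is a loss of acetic acid from an acetate. And that first thought? The forecaster pictured one cyclic step in which O4 would reach over to take H9 from C9 while O3-C1 would break. It expected O3-C1 to stretch well ahead of the proton transfer. It pictured positive charge on C1 and negative charge on the acetate unit.

What can you read off the drawing for yourself? O3-C1 and C9-H9 break, and O4-H9 forms. C1-C9 becomes double. C2-O3 becomes a double bond, and C2-O4 drops to a single bond.

How high should the barrier be? The forecaster reasoned that the two electronegative oxygens on the acetal carbon next to C1 would destabilise positive charge there. It thought that the usual advantage of a secondary centre would be largely lost. The barrier should therefore come out slightly above that of a simple secondary acetate. The forecaster judged that the aryl sulfide would give only slight help by acidifying H9. It assumed that the rigid bicyclic frame would distort the cyclic array somewhat. It expected a double bond in this bridged ring to push the barrier up slightly as well. The forecaster also reasoned that a purely electronic energy would bring no zero-point softening of the transferring hydrogen.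

And the lengths? The forecaster expected O3-C1 to be greatly stretched at the saddle point. A poorly stabilised cationic centre might need somewhat less stretch, but the forecaster judged the cleavage to remain advanced. It expected C9-H9 to be moderately stretched, with the proton nearer carbon than oxygen.

Now to the calculation. Both geometries and energies were computed with OrbMol v2 (a neural network potential). The potential approximates ωB97M-V/def2-TZVPD. A small network taught on like steps at the potential's target DFT level adjusted the electronic energies and left the geometries unchanged. Gas-phase electronic energy is meant, measured from the starting minimum. So how high is the step? The calculation gives an activation barrier of 47.8 kcal/mol, and the blind forecast of 52.0 kcal/mol for the barrier lies 4.2 kcal/mol over the calculated value. For the step as a whole, the two sides stand at a 3.6 kcal/mol reaction energy between the path's two minima, where the products stay together as one complex. A single starting conformer stands behind the barrier.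

Turn now to the bonds. GFN2-xTB supplied the Wiberg bond orders. Begin with the breaking carbon-oxygen bond. The reactant has O3-C1 measuring 1.44 Å in the path's first minimum, and the computed saddle point shows an O3-C1 separation of 1.93 Å at the saddle point. The guess of 2.15 Å for O3-C1 is 0.22 Å longer than the calculated value. Beside that length, the saddle point has a bond order of 0.35 for O3-C1.

What about the acetate unit? Its two carbon-oxygen bonds appear at the saddle point with a bond order of 1.39 for C2-O4 and a bond order of 1.49 for C2-O3. In the ring, the same structure has a bond order of 1.39 for C1-C9.

Where does the hydrogen stand? On the oxygen side, the saddle point shows O4-H9 of length 1.22 Å in the transition state and a bond order of 0.45 for O4-H9. The acetic acid of the product side has an O4-H9 length of 0.99 Å in the path's last minimum. On the carbon side, the saddle point has a bond order of 0.36 for C9-H9 in the transition state. The reactant has C9-H9 of length 1.09 Å at the reactant end of the path, and the saddle point has C9-H9 measuring 1.40 Å at the saddle point. The guess of 1.32 Å for C9-H9 is 0.08 Å shorter than the calculated value. The guess that the proton would be nearer carbon than oxygen does not hold, as it lies nearer oxygen at the saddle point. Zero-point energy is missing from the electronic energies, while a hydrogen moves in this step. The drawing leaves out a hydrogen bond from the former H9 to a bridging oxygen, present at the end.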